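Start with what the drawing shows, and nothing beyond it: `CC[C:8]#[N+:4][S-:3].COC[C:2]#[N:1]>>CC[c:8]1[n:4][s:3][c:2](COC)[n:1]1`. Partner A is `CC[C:8]#[N+:4][S-:3]`, which bears S3, N4 and C8, and partner B is `COC[C:2]#[N:1]`, which bears N1 and C2. An ethyl group sits on C8, which is triply bonded to N4. N4 carries a formal positive charge, and S3, joined to it, carries a formal negative one. In the other molecule a methoxymethyl group sits on C2, which is triply bonded to N1. As drawn, from left to right, this step is a 1,3-dipolar cycloaddition of a nitrile sulfide to a cyano group. The product `CC[c:8]1[n:4][s:3][c:2](COC)[n:1]1` holds a five-membered ring. Two bonds form, C8-N1 and S3-C2.

The structures leave several questions open. How long are the new bonds at the saddle point? Has one of them come further than the other? What has become of the triple bonds C8-N4 and N1-C2 by then? Which partner gives electrons, and what does it cost to bring each partner into shape?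

Take the geometry. The optimised structure of the saddle point has 2.08 Å for C8-N1 and 2.58 Å for S3-C2 at the transition state, along with a single imaginary frequency of 332i cm-1. What are these distances to be set against? The product has a C8-N1 distance of 1.38 Å at the product end of the path and an S3-C2 distance of 1.75 Å.

A distance is one measure, and bond order is a second one. For this second measure, the charges are IAO charges and the bond orders are of Wiberg's kind, in the IAO basis, at B3LYP-D3(BJ)/def2-SVP. How far has each new bond come? C8-N1 has made 23% of its change in bond order at the transition state, and S3-C2 has made 22% of its change in bond order. Is either one in front? C8-N1 and S3-C2 are about equally far along at the transition state. Where does the saddle point lie between reactants and product? The transition state is early, and the path has a single stage. And the triple bonds? The saddle point has a bond order of 2.24 for C8-N4 at the transition state and a bond order of 2.57 for N1-C2.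

Which partner gives electrons? Here the charge has to be counted. Partner A has given up 0.08 e of charge at the transition state, and partner B has taken up 0.08 e of charge at the transition state. For S3, the atom with the formal negative charge, the calculation has -0.17 e on S3 at the reactant end of the path and -0.06 e on S3 at the transition state.

Now to energies. Unless the sentence names something else, read every energy as electronic energy at ωB97M-V/def2-TZVP on geometries from B3LYP-D3(BJ)/def2-SVP in the gas phase and every barrier as measured from the separated molecules. The frontier orbitals bear on the same question of electrons: the gap from the HOMO of partner A to the LUMO of partner B at B3LYP-D3(BJ)/def2-SVP, 5.8 eV, is smaller than the gap from the HOMO of partner B to the LUMO of partner A at B3LYP-D3(BJ)/def2-SVP, 7.8 eV.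

What does the shaping of each partner cost? The electronic distortion energy of partner B at B3LYP-D3(BJ)/def2-SVP in the gas phase, 4.8 kcal/mol, is smaller than that of partner A, 16.4 kcal/mol. Against that cost stands an electronic interaction energy of -21.2 kcal/mol between the two distorted partners at the transition state at B3LYP-D3(BJ)/def2-SVP in the gas phase.

How high is the climb, then? The calculation gives a 3.8 kcal/mol barrier above the separated molecules, in electronic energy at ωB97M-V/def2-TZVP//B3LYP-D3(BJ)/def2-SVP in the gas phase. And where does the step end? Its end lies at a reaction energy of -57.8 kcal/mol between the separate, relaxed molecules of the two sides, in electronic energy at ωB97M-V/def2-TZVP//B3LYP-D3(BJ)/def2-SVP in the gas phase.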